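Let me read the drawing. The dipole `C1CC1[N+:8](=[CH2:1])[O-:9]` carries a cyclopropyl group on N8, and N8 stands between the methylene end C1 and the oxygen O9. The alkene `C[C:7](C)=[CH:6]C(=O)C(F)(F)F` has two methyl groups on C7 and a trifluoroacetyl group on C6. C6 keeps one hydrogen. C1 and O9 are the ends of the dipole, and C6 and C7 are the ends of the double bond. Each end of the dipole must meet an end of the alkene, and a ring of five atoms closes. I see two pairings.

One is drawn here: `C1CC1[N+:8](=[CH2:1])[O-:9].C[C:7](C)=[CH:6]C(=O)C(F)(F)F>>C[C:7]1(C)[O:9][N:8](C2CC2)[CH2:1][C@@H:6]1C(=O)C(F)(F)F`. C1-C6 forms and O9-C7 forms. The oxygen meets the carbon with the two methyl groups. I call this the pairing at carbon, as C6 meets a carbon. The other is `C1CC1[N+:8](=[CH2:1])[O-:9].C[C:7](C)=[CH:6]C(=O)C(F)(F)F>>C[C:7]1(C)[CH2:1][N:8](C2CC2)[O:9][C@@H:6]1C(=O)C(F)(F)F`. C1-C7 forms and O9-C6 forms. I call this the pairing at oxygen, as C6 meets the oxygen. On every path C6-C7 drops to a single bond and C1-N8 drops to a single bond.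

Each pairing comes in two shapes, endo and exo, named by the trifluoroacetyl group. That makes four paths. All four transition states hold the reacting atoms in a ring of five and are s-cis at the carbonyl group on C6. Those are the common features. What is open? Which pairing has the lower barrier? Inside a pairing, what does the shape do to the barrier?

I start with the bonds. Bond orders are Wiberg bond orders in the IAO basis, at B3LYP-D3(BJ)/def2-SVP. How far has each forming bond come at its transition state? I take the pairing at carbon. In the endo shape, C1-C6 stands at 37% of its change in bond order at the transition state of the endo trifluoroacetyl-bearing carbon at carbon path, and O9-C7 stands at 54% of its change in bond order. In the exo shape, C1-C6 stands at 34% of its change in bond order at the transition state of the exo trifluoroacetyl-bearing carbon at carbon path, and O9-C7 stands at 51% of its change in bond order. Now the pairing at oxygen. In the endo shape, C1-C7 stands at 55% of its change in bond order at the transition state of the endo trifluoroacetyl-bearing carbon at oxygen path, and O9-C6 stands at 20% of its change in bond order. In the exo shape, C1-C7 stands at 54% of its change in bond order at the transition state of the exo trifluoroacetyl-bearing carbon at oxygen path, and O9-C6 stands at 21% of its change in bond order.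

Now the energies. Here the level is ωB97M-V/def2-TZVP//B3LYP-D3(BJ)/def2-SVP in the gas phase, energies are told in electronic energy and a barrier is measured from the separated molecules, save where something else is named. I line up the four paths: in rising order of the barrier in electronic energy above the separated molecules at ωB97M-V/def2-TZVP//B3LYP-D3(BJ)/def2-SVP in the gas phase: the endo trifluoroacetyl-bearing carbon at carbon path, 6.0 kcal/mol; the exo trifluoroacetyl-bearing carbon at carbon path, 7.7 kcal/mol; the endo trifluoroacetyl-bearing carbon at oxygen path, 11.0 kcal/mol, and the exo trifluoroacetyl-bearing carbon at oxygen path, 11.7 kcal/mol, about the same. Inside the pairing at carbon, the barrier in electronic energy above the separated molecules at ωB97M-V/def2-TZVP//B3LYP-D3(BJ)/def2-SVP in the gas phase of the exo trifluoroacetyl-bearing carbon at carbon path lies 1.7 kcal/mol above that of the endo trifluoroacetyl-bearing carbon at carbon path. The endo trifluoroacetyl-bearing carbon at carbon path is favoured over the exo trifluoroacetyl-bearing carbon at carbon path, of the paths computed. Across the two pairings, the barrier in electronic energy above the separated molecules at ωB97M-V/def2-TZVP//B3LYP-D3(BJ)/def2-SVP in the gas phase of the endo trifluoroacetyl-bearing carbon at oxygen path lies 5.0 kcal/mol above that of the endo trifluoroacetyl-bearing carbon at carbon path.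

What sets these transition states apart? I ask how even the two forming bonds are, and I set the paths side by side: in rising order of the synchronicity at the transition state: the endo trifluoroacetyl-bearing carbon at oxygen path, 0.53, and the exo trifluoroacetyl-bearing carbon at oxygen path, 0.56, about the same; the exo trifluoroacetyl-bearing carbon at carbon path, 0.80, and the endo trifluoroacetyl-bearing carbon at carbon path, 0.81, about the same. Where does each transition state stand on its path? In the calculation, the transition state of the endo trifluoroacetyl-bearing carbon at carbon path is central, and the transition state of the exo trifluoroacetyl-bearing carbon at carbon path is central. Likewise computed, the transition state of the endo trifluoroacetyl-bearing carbon at oxygen path is early, and the transition state of the exo trifluoroacetyl-bearing carbon at oxygen path is early.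

I take the two forming bonds as a pair. On average the two forming bonds stand at 45% of their change in bond order at the transition state of the endo trifluoroacetyl-bearing carbon at carbon path. On average the two forming bonds stand at 43% of their change in bond order at the transition state of the exo trifluoroacetyl-bearing carbon at carbon path. On average the two forming bonds stand at 37% of their change in bond order at the transition state of the endo trifluoroacetyl-bearing carbon at oxygen path. On average the two forming bonds stand at 38% of their change in bond order at the transition state of the exo trifluoroacetyl-bearing carbon at oxygen path. Does that mean share go along with the barrier here?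

Among the four paths, in every pair that differs in both, the lower barrier in electronic energy above the separated molecules at ωB97M-V/def2-TZVP//B3LYP-D3(BJ)/def2-SVP in the gas phase goes with the larger mean share of their change in bond order that the two forming bonds have made at the transition state; in two further pairs the barrier differs though that share does not.

Now the reaction energies. I turn to the four product rings, and the calculation has them in rising order of the reaction energy in electronic energy between the separate, relaxed molecules of the two sides at ωB97M-V/def2-TZVP//B3LYP-D3(BJ)/def2-SVP in the gas phase: the endo trifluoroacetyl-bearing carbon at carbon path, -33.6 kcal/mol, and the exo trifluoroacetyl-bearing carbon at carbon path, -33.2 kcal/mol, about the same; the endo trifluoroacetyl-bearing carbon at oxygen path, -28.8 kcal/mol, and the exo trifluoroacetyl-bearing carbon at oxygen path, -28.8 kcal/mol, about the same. Does the reaction energy go along with the barrier here?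

Among the four paths, in every pair that differs in both, the lower barrier in electronic energy above the separated molecules at ωB97M-V/def2-TZVP//B3LYP-D3(BJ)/def2-SVP in the gas phase goes with the lower reaction energy between the separate, relaxed molecules of the two sides; in one further pair the barrier differs though the reaction energy does not.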